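`N#C[c:2]1[cH:9][cH:4]o[cH:7]1.C[C:8]([N+](=O)[O-])=[CH2:6]`

Six carbons carry all the change here: C4, C9, C2 and C7 of the furan `N#C[c:2]1[cH:9][cH:4]o[cH:7]1` and C8 and C6 of the nitroalkene `C[C:8]([N+](=O)[O-])=[CH2:6]`, which at each transition state make up a ring of six reacting atoms. In the furan, C4 and C7 are the two carbons next to the ring oxygen, and C2, the neighbour of C7, bears the cyano group. In the alkene, C8 bears both the methyl and the nitro group, and C6 is the plain methylene end.

There are two ways to pair the ends. On the meta paths C4-C6 forms and C7-C8 forms, as in `N#C[c:2]1[cH:9][cH:4]o[cH:7]1.C[C:8]([N+](=O)[O-])=[CH2:6]>>C[C@@:8]1([N+](=O)[O-])[C@H:7]2O[C@H:4]([CH:9]=[C:2]2C#N)[CH2:6]1`. On the para paths C4-C8 forms and C7-C6 forms, as in `N#C[c:2]1[cH:9][cH:4]o[cH:7]1.C[C:8]([N+](=O)[O-])=[CH2:6]>>C[C@:8]1([N+](=O)[O-])[C@@H:4]2O[C@@H:7]([C:2](C#N)=[CH:9]2)[CH2:6]1`. Each pairing comes in an endo and an exo version, which gives four paths: endo meta to `C[C@:8]1([N+](=O)[O-])[CH2:6][C@H:4]2[CH:9]=[C:2](C#N)[C@@H:7]1O2`, endo para to `C[C@@:8]1([N+](=O)[O-])[CH2:6][C@H:7]2O[C@@H:4]1[CH:9]=[C:2]2C#N`, exo meta to `C[C@@:8]1([N+](=O)[O-])[CH2:6][C@H:4]2[CH:9]=[C:2](C#N)[C@@H:7]1O2` and exo para to `C[C@@:8]1([N+](=O)[O-])[CH2:6][C@@H:7]2O[C@H:4]1[CH:9]=[C:2]2C#N`. In every product C9-C2 rises to a double bond, and an oxygen bridge spans the new six-membered carbon ring.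

What is open? How evenly do the two new bonds close on each path, how high is each barrier, and how wide is the spread among the four?

One convention comes ahead of the saddle points: by bond order is meant the Wiberg bond order in the IAO basis, at B3LYP-D3(BJ)/def2-SVP. I start with the endo meta path, where the optimised structure has C4-C6 at 1.96 Å and C7-C8 at 2.33 Å at the transition state of the endo meta path, along with a synchronicity of 0.76 at the transition state of the endo meta path. As for progress, on average the two forming bonds stand at 44% of their change in bond order at the transition state of the endo meta path.

Next the endo para path, where the methylene end meets C7. Here C7-C6 at the transition state of the endo para path, 1.89 Å, is shorter than C4-C8, 2.51 Å, and C7-C6 is further along than C4-C8 at the transition state of the endo para path. The calculation also reports a synchronicity of 0.59 at the transition state of the endo para path, and on average the two forming bonds stand at 42% of their change in bond order at the transition state of the endo para path.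

The exo meta path keeps the bonds of its endo twin. Its saddle point shows C4-C6 at 2.00 Å and C7-C8 at 2.25 Å at the transition state of the exo meta path, with a synchronicity of 0.81 at the transition state of the exo meta path.

For the exo para path, C7-C6 at the transition state of the exo para path, 1.89 Å, is shorter than C4-C8, 2.47 Å, and at the transition state of the exo para path, C7-C6 is further along than C4-C8. Its saddle point comes with a synchronicity of 0.61 at the transition state of the exo para path. As for where these saddle points stand along the way, the transition state is central in all four paths.

Now the energies, and the convention comes with them: barriers are counted from the separated molecules; unless something else is named they are given in electronic energy, in the gas phase, at ωB97M-V/def2-TZVP//B3LYP-D3(BJ)/def2-SVP. The four barriers come out as follows, in rising order of the barrier in electronic energy above the separated molecules at ωB97M-V/def2-TZVP//B3LYP-D3(BJ)/def2-SVP in the gas phase: the endo para path, 19.8 kcal/mol, and the exo para path, 20.6 kcal/mol, and the endo meta path, 20.8 kcal/mol, and the exo meta path, 20.8 kcal/mol, about the same. The spread among them is a range of 1.0 kcal/mol between the lowest and the highest value of the barrier in electronic energy above the separated molecules at ωB97M-V/def2-TZVP//B3LYP-D3(BJ)/def2-SVP in the gas phase in the series.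

What does each adduct give back? The endo para path has a reaction energy on the endo para path of -15.7 kcal/mol in electronic energy between the separate, relaxed molecules of the two sides at ωB97M-V/def2-TZVP//B3LYP-D3(BJ)/def2-SVP in the gas phase. The exo para path has a reaction energy on the exo para path of -14.6 kcal/mol in electronic energy between the separate, relaxed molecules of the two sides at ωB97M-V/def2-TZVP//B3LYP-D3(BJ)/def2-SVP in the gas phase.

That leaves the two para paths side by side. In the computed numbers, the barrier in electronic energy above the separated molecules at ωB97M-V/def2-TZVP//B3LYP-D3(BJ)/def2-SVP in the gas phase of the exo para path and that of the endo para path lie 0.8 kcal/mol apart, which counts as about the same. For anyone planning around one adduct, the endo para path and the exo para path lie too close to name a winner.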